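`C[N-:8][N+:3]#[C:4]c1ccc(F)cc1.CCO[C:9]#[CH:7]`

Two bonds have to be made, C4-C9 and N8-C7, and the labelled reaction carries both: `C[N-:8][N+:3]#[C:4]c1ccc(F)cc1.CCO[C:9]#[CH:7]>>CCO[c:9]1[c:4](-c2ccc(F)cc2)[n:3][n:8](C)[cH:7]1`. As drawn, from left to right, this step is a 1,3-dipolar cycloaddition of a nitrile imine to an alkyne. In `C[N-:8][N+:3]#[C:4]c1ccc(F)cc1` the reacting chain runs N8, N3, C4: N8 carries the formal negative charge and a methyl group, N3 carries the formal positive charge and is joined to C4 by a triple bond, and C4 bears a phenyl ring with a fluorine atom para to the point of attachment. In `CCO[C:9]#[CH:7]` the partner is a terminal alkyne: C9 and C7 share a triple bond, C9 bears the oxygen of the ethoxy group, and C7 bears a hydrogen atom. The new bond C4-C9 joins the aryl-bearing carbon of the nitrile imine to the oxygen-bearing carbon of the alkyne, and the new bond N8-C7 joins the methyl-bearing nitrogen to the hydrogen-bearing carbon. The triple bond C4-N3 becomes a ring bond between carbon and nitrogen, and the triple bond C9-C7 becomes a ring bond between two carbons. The product `CCO[c:9]1[c:4](-c2ccc(F)cc2)[n:3][n:8](C)[cH:7]1` is a pyrazole: its five-membered ring runs C9, C4, N3, N8, C7 and carries no formal charges. Barriers are heights above the separated molecules; the barriers told here are electronic energies, all at B3LYP-D3(BJ)/def2-SVP; the geometries are those optimised in the gas phase, and a solvent model enters by single-point energies on them. This step's barrier stands at 3.2 kcal/mol in the gas phase and at 4.5 kcal/mol in a conductor-like polarizable continuum model of toluene, and the shift is +1.3 kcal/mol. Taking the 341 counted steps of the class together, the shift of the barrier has +1.2 kcal/mol as its median and +0.8 kcal/mol to +1.7 kcal/mol as the span of eight in ten; this step belongs to those counted and lies within that span. When a further step of the class is taken up, its barrier in the gas phase plus 1.2 kcal/mol stands for the one in the conductor-like model of toluene; the margin on that is 0.5 kcal/mol (so far does the span reach from its median); the margin tells how well the one medium's barrier can stand in for the other's, nothing on the continuum model's accuracy. On the present step 3.2 kcal/mol plus 1.2 kcal/mol comes out at 4.4 kcal/mol, and the calculation in the conductor-like model of toluene has 4.5 kcal/mol, a distance of 0.1 kcal/mol, inside the margin; with nothing added the gap would be 1.3 kcal/mol.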